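Where between reactants and product does the saddle point lie when one carbon chain has to close onto both ends of an aldehyde group? The step as drawn: `COC/[CH:1]=[CH:2]/[CH:7]=[CH2:3].c1coc([CH:5]=[O:9])n1>>COC[C@H:1]1[CH:2]=[CH:7][CH2:3][C@@H:5](c2ncco2)[O:9]1`.

As drawn, from left to right, this step is a hetero-Diels-Alder reaction of a diene with a heterodienophile.

Partner A is `[CH2:3]=[CH:7]/[CH:2]=[CH:1]/COC`, which bears C1, C2, C3 and C7, and partner B is `[O:9]=[CH:5]c1ncco1`, which bears C5 and O9.

Reading the drawing: C3 is the methylene end of partner A, and C1, at the opposite end of the four-carbon stretch, carries the methoxymethyl group. C5 is the aldehyde carbon of partner B and bears a five-membered ring with one oxygen and one nitrogen in it; O9 is the aldehyde oxygen. Two bonds form, C3-C5 and C1-O9, and they close a six-membered ring that contains O9. C5-O9 drops to a single bond, C3-C7 drops to a single bond, C2-C1 drops to a single bond, and C7-C2 rises to a double bond.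

What does the saddle point look like? The reacting atoms form a ring of six atoms, and the shape is endo. The optimised structure has 2.04 Å for C3-C5 and 2.03 Å for C1-O9 at the transition state. The finished ring has C3-C5 at 1.55 Å at the product end of the path and C1-O9 at 1.44 Å.

How far has each new bond come? By bond order is meant the Wiberg bond order in the IAO basis, by charge the IAO charge, at B3LYP-D3(BJ)/def2-SVP. The bond order of C3-C5 at the transition state, 0.47, is larger than that of C1-O9, 0.35. C3-C5 has covered 47% of the way to its product bond order at the transition state, and C1-O9 has covered 37% of the way to its product bond order. On average the two forming bonds stand at 42% of their change in bond order. And the carbon chain of partner A? There the saddle point has a bond order of 1.45 for C7-C2, a bond order of 1.39 for C3-C7 and a bond order of 1.41 for C2-C1. That settles the opening question: this is a central transition state, and the path runs in one stage.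

Which partner gives electrons? Partner A has given up 0.28 e of charge at the transition state, and partner B has taken up 0.28 e of charge at the transition state. Which pairing of frontier orbitals has the narrower spacing? The gap from the HOMO of partner B to the LUMO of partner A at B3LYP-D3(BJ)/def2-SVP, 6.7 eV, is larger than the gap from the HOMO of partner A to the LUMO of partner B at B3LYP-D3(BJ)/def2-SVP, 3.9 eV.

Now the height of the climb. Here the level is ωB97M-V/def2-TZVP//B3LYP-D3(BJ)/def2-SVP in the gas phase, energies are told in enthalpy and a barrier is measured from the separated molecules, save where something else is named. The calculation gives a barrier of 18.8 kcal/mol at ωB97M-V/def2-TZVP//B3LYP-D3(BJ)/def2-SVP in the gas phase, in enthalpy, above the separated molecules.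

What does it cost to bend each partner into its saddle-point shape? The electronic distortion energy of partner B at B3LYP-D3(BJ)/def2-SVP in the gas phase, 13.1 kcal/mol, is smaller than that of partner A, 26.6 kcal/mol. Once bent, the two partners meet with an electronic interaction energy of -27.7 kcal/mol between the two distorted partners at the transition state at B3LYP-D3(BJ)/def2-SVP in the gas phase.

What does a surrounding continuum do to the climb? The barrier, counted from the separated molecules, rises by 1.6 kcal/mol on the way from the gas phase into the SMD (solvation model based on density) continuum model of acetonitrile, at B3LYP-D3(BJ)/def2-SVP, in electronic energy.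

Where does the step end? In the calculation, the ring closes with a -25.6 kcal/mol reaction energy at ωB97M-V/def2-TZVP//B3LYP-D3(BJ)/def2-SVP in the gas phase, in enthalpy, between the separate, relaxed molecules of the two sides.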